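`C[C:5]1=[C:9](c2cccc(Cl)c2)[C@H:1]2CC[C@@H:6]1[C:8]2=[O:7]`

C1-C8 and C6-C8 are the two bonds at stake in this reaction: `C[C:5]1=[C:9](c2cccc(Cl)c2)[C@H:1]2CC[C@@H:6]1[C:8]2=[O:7]>>C[C:5]1=[CH:6]CC[CH:1]=[C:9]1c1cccc(Cl)c1.[C-:8]#[O+:7]`. As drawn, from left to right, this step is a cheletropic loss of carbon monoxide from a cyclic ketone to a diene. The reactant is a bridged bicyclic ketone. C1 and C6 are its two bridgehead carbons, each with one hydrogen, and three bridges join them: C8 alone, which carries O7 as the carbonyl oxygen; a link of two methylene groups; and the pair C9 and C5, drawn with a double bond between them. C5 bears a methyl group, and C9 bears an aryl ring with chlorine meta to its point of attachment. Both bonds to be broken end at C8, and no bond forms between atoms that start apart. With C1-C8 and C6-C8 gone, C8 leaves with O7 as carbon monoxide, the second product, drawn with a negative charge on C8 and a positive charge on O7. C8-O7 rises from a double to a triple bond. The carbons left behind make a six-membered ring of C1, C9, C5, C6 and the two methylene carbons. In that ring C1-C9 rises to a double bond, C5-C6 rises to a double bond, and C9-C5 drops to a single bond. The outer ends of the diene are C1 and C6, the carbons that held C8. As its zero a barrier has the reactant at its lowest located minimum; a solvent model enters by single points alone, on the geometries optimised in the gas phase; all barriers rest on electronic energies from B3LYP-D3(BJ)/def2-SVP. In the gas phase this step's barrier is 36.5 kcal/mol; in a conductor-like polarizable continuum model of toluene it is 37.6 kcal/mol, and the shift is +1.1 kcal/mol. Looking at all 453 counted steps of this class, the same change of medium shifts the barrier by +1.1 kcal/mol in the median, and by +0.6 kcal/mol to +1.4 kcal/mol in eight of ten; this step belongs to those counted and lies within that span. For a further step that belongs to this class, its barrier in the gas phase plus 1.1 kcal/mol stands for the one in the conductor-like model of toluene, plus or minus 0.5 kcal/mol (so far does the span reach from its median); no error of a continuum model is in that margin, only the spread of the shift. For the step at hand, 36.5 kcal/mol plus 1.1 kcal/mol gives 37.6 kcal/mol, the very value computed in the conductor-like model of toluene, to the tenth; with nothing added the gap would be 1.1 kcal/mol.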